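Start at the reactant end of the path, every bond in its drawn place: `C[CH:2](O[C:3](NN)=[O:5])[CH2:9][OH:6]`. C2 is the carbon that carries a methyl group, the ester-type oxygen of the carbazate unit, and the hydroxymethyl arm made of C9, O6 and H6. The ring of change is easy to trace. From C2 go through that oxygen's neighbour C3 to the carbonyl oxygen O5, then across to H6, on to O6, to C9, and back to C2. The reacting atoms make a ring of six.

What has to happen to reach `C[CH:2]1O[C:3]1(NN)[OH:5]` and `[O:6]=[CH2:9]`? Two bonds are made and two are given up. C2-C3 forms, which closes a three-membered ring of C2, C3 and the oxygen between them. O5-H6 forms, turning the carbonyl oxygen into a hydroxyl group. C2-C9 breaks and O6-H6 breaks, and that sets the arm free as formaldehyde. Alongside, C9-O6 rises to a double bond and C3-O5 drops to a single bond.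

As someone who makes molecules, I have plain questions. How high is the climb? Where on the path does the top lie? Does the hydrogen move in the same stretch as the carbon skeleton, or does one kind of change trail the other?

Two conventions come before any number. For the energies, barriers are counted from the minimum at the reactant end of the path; unless something else is named they are given in electronic energy, in the gas phase, at B3LYP-D3(BJ)/def2-SVP. For the bonds, the bond orders are of Wiberg's kind, in the IAO basis.

Look now at the start of the stretch, and there at the gap between O5 and H6 and at the gap between C2 and C3. The calculation finds that at 1% of the stretch of the path in which the bonds change the electronic energy at B3LYP-D3(BJ)/def2-SVP in the gas phase is 31.1 kcal/mol above the minimum at the reactant end of the path, with C2-C3 at 2.19 Å (bond order 0.03), O5-H6 at 1.68 Å (0.10), C2-C9 at 1.66 Å (0.95), O6-H6 at 0.97 Å (0.76).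

The next thing to ask about is the top of the path. According to the calculation, the transition state comes at 66% of the stretch of the path in which the bonds change. The height found there is a barrier of 78.3 kcal/mol in electronic energy above the minimum at the reactant end of the path at B3LYP-D3(BJ)/def2-SVP in the gas phase. Energies taken again on the same geometries give a barrier of 81.9 kcal/mol in electronic energy above the minimum at the reactant end of the path at ωB97M-V/def2-TZVP//B3LYP-D3(BJ)/def2-SVP in the gas phase.

Now the question of sequence, hydrogen against carbon skeleton. The calculation finds that along the path C2-C3 lags behind O5-H6. The shape of the whole change is also settled: along the path the bonds change in one stage.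

What remains is the far end, where the small ring and the formaldehyde are to be looked for. The distances to check are the ring-closing one, the one from C2 to the departing C9, and the two around H6. The calculation finds that at 99% of the stretch of the path in which the bonds change the electronic energy at B3LYP-D3(BJ)/def2-SVP in the gas phase is 70.4 kcal/mol above the minimum at the reactant end of the path, with C2-C3 at 1.56 Å (bond order 0.81), O5-H6 at 0.97 Å (0.78), C2-C9 at 2.50 Å (0.07), O6-H6 at 1.74 Å (0.08).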